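`Br[C:2]#[N+:5][O-:4].CS[CH:1]=[CH2:6]>>CS[C@H:1]1[O:4][N:5]=[C:2](Br)[CH2:6]1`

`[CH:2]#[N+:5][O-:4].CS[CH:1]=[CH2:6]>>CS[C@H:1]1[O:4][N:5]=[CH:2][CH2:6]1`

The two reactions drawn here belong to one class: read from left to right, each is a 1,3-dipolar cycloaddition of a nitrile oxide to an alkene.

The bromo member carries a bromine atom on C2 and the hydrogen member carries a hydrogen atom there; that is the only change between the two drawings. In each, the nitrile oxide is the chain C2, N5, O4, with a triple bond C2-N5, a positive charge on N5 and a negative charge on O4. The partner in both is methyl vinyl sulfide: a carbon-carbon double bond C6-C1, with C6 a methylene end and C1 carrying the methylthio group. Two bonds form: C2-C6 and O4-C1. No bond breaks outright: C6-C1 drops to a single bond, and C2-N5 goes from triple to double. The changed group sits directly on a reacting atom: C2 is the carbon that gains the new bond to C6. Each product is a neutral isoxazoline, a ring of five atoms made of C1, O4, N5, C2 and C6, with the methylthio group on C1. The bromo member's product keeps bromine on C2, and the hydrogen member's product keeps hydrogen there.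

Electronic energy and the gas phase apply to every barrier here; two barriers that lie 1.0 kcal/mol or less apart count as too close to call; a barrier means, for both members, the height above the separated molecules; one set of geometries, from B3LYP-D3(BJ)/def2-SVP, serves both levels.

At M06-2X/def2-TZVP the calculation gives 9.8 kcal/mol for the bromo member and 13.5 kcal/mol for the hydrogen member; between the two lies a gap of 3.7 kcal/mol, the bromo member being the lower.

The barriers at ωB97M-V/def2-TZVP are 7.8 kcal/mol for the bromo member and 12.1 kcal/mol for the hydrogen member: the two lie 4.3 kcal/mol apart, and the bromo member has the lower barrier.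

The barriers move by -2.0 kcal/mol for the bromo member and by -1.4 kcal/mol for the hydrogen member between M06-2X/def2-TZVP and ωB97M-V/def2-TZVP; with its sign, as the hydrogen member's barrier less the bromo member's, the gap reads +3.7 kcal/mol and then +4.3 kcal/mol: a move of 0.6 kcal/mol.

Over 865 counted pairs, made of 961 reactions of this class, 3.1 kcal/mol is the median size of a barrier's move and 0.2 kcal/mol that of a gap's; eight of ten gaps move by 0.6 kcal/mol or less; 479 of the pairs have a gap that is called at M06-2X/def2-TZVP: at ωB97M-V/def2-TZVP the order is kept in 462 of these, turned round in none and too close to call in 17; this pair is one of those counted.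

When a further pair of the class is taken up, the gap at ωB97M-V/def2-TZVP is usually found within 0.6 kcal/mol of the gap at M06-2X/def2-TZVP; a single barrier is another matter: its median move, 3.1 kcal/mol, is at least twice the gap's, 0.2 kcal/mol; these numbers leave aside how near either level comes to the truth.

With 0.6 kcal/mol, the move of this pair's gap lies within the allowance of 0.6 kcal/mol; the pair's order holds: the bromo member has the lower barrier at M06-2X/def2-TZVP and at ωB97M-V/def2-TZVP.

How often such an estimate holds was counted on some computed cases of the class; for further cases it may hold less often.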